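Two new bonds have to form in `C[N-:2][N+:5]#[C:8]c1ccccc1.OC[C:6]#[CH:9]>>C[n:2]1[n:5][c:8](-c2ccccc2)[cH:9][c:6]1CO`: C8-C9 and N2-C6. Nothing has to break outright. I look at the drawing again. C8-N5 is drawn triple on the left, and C9-C6 is drawn triple too. The product ring has five members. As drawn, from left to right, this step is a 1,3-dipolar cycloaddition of a nitrile imine to an alkyne. Partner A is `C[N-:2][N+:5]#[C:8]c1ccccc1`, which bears N2, N5 and C8, and partner B is `[CH:9]#[C:6]CO`, which bears C6 and C9.

Now the groups. A methyl group sits on N2. A phenyl ring sits on C8. On partner B, C6 carries the hydroxymethyl group and C9 carries a hydrogen. The drawing pairs N2 with C6 and C8 with C9.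

Three things stay open. How wide are the two orbital gaps between the partners? Which new bond moves first? Where does the saddle point lie? I take the orbitals now. I write down both: a gap of 6.2 eV from the HOMO of partner A to the LUMO of partner B at B3LYP-D3(BJ)/def2-SVP, and a gap of 6.0 eV from the HOMO of partner B to the LUMO of partner A at B3LYP-D3(BJ)/def2-SVP.

Next, the geometry. How long are the new bonds at the saddle point? The optimised structure has 2.24 Å for C8-C9 and 2.58 Å for N2-C6 at the transition state. The product end of the path has C8-C9 at 1.42 Å at the product end of the path and N2-C6 at 1.37 Å.

Bond orders come next. Charges are IAO charges and bond orders are Wiberg bond orders in the IAO basis, at B3LYP-D3(BJ)/def2-SVP. For the new bonds I have a C8-C9 bond order of 0.25 at the transition state and an N2-C6 bond order of 0.16. The two drawn triple bonds stand at a C8-N5 bond order of 2.06 and a C9-C6 bond order of 2.62. Where does that put the saddle point? The saddle point is early. In numbers, the two forming bonds have made 16% of their change in bond order on average at the transition state. And the sequence? Along the path C8-C9 changes before N2-C6. How many stages are there? The path has a single stage.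

Now the energy. How high is the climb? Unless the sentence names something else, read every energy as free energy (low modes after Grimme, 1 atm) at PBE0-D3(BJ)/def2-TZVP on geometries from B3LYP-D3(BJ)/def2-SVP in the gas phase and every barrier as measured from the complex of the two partners. The calculation gives a barrier of 11.0 kcal/mol at PBE0-D3(BJ)/def2-TZVP//B3LYP-D3(BJ)/def2-SVP in the gas phase, in free energy (low modes after Grimme, 1 atm), above the complex of the two partners. Where does the step end? I close it with a -101.7 kcal/mol reaction energy at PBE0-D3(BJ)/def2-TZVP//B3LYP-D3(BJ)/def2-SVP in the gas phase, in free energy (low modes after Grimme, 1 atm), between the minima at the two ends of the path.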